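On the left of `N[C:1]1([N:9]=[C:8]=O)C(=O)C[NH:5]1>>N[C:1]1=[N:9][C:8](=O)[NH:5]CC1=O`, one ring carbon, C1, carries an amino group and an isocyanate group, and it is also bonded to a ketone carbon and to the ring nitrogen N5, which bears a hydrogen. A carbon-nitrogen bond forms, a carbon-nitrogen bond breaks, a carbon-nitrogen single bond becomes a double bond and a carbon-nitrogen double bond becomes a single bond: this pattern the step shares with the other members of its class, steps that start from one molecule, all from a public data set, all recomputed alike. The class takes in which changing bonds share an atom and leaves out all else in a structure; in size the members go up to 10 non-hydrogen atoms. A methylene carbon between N5 and the ketone carbon closes the reactant's ring of four atoms. In the isocyanate group, N9 is the nitrogen on C1, and C8 is the central carbon, double-bonded to N9 and to oxygen. As drawn, N5 and C8 are linked through C1 and N9. N5-C8 forms and N5-C1 breaks in the same step, so N5 passes from C1 to C8. C8-N9 drops to a single bond, and C1-N9 rises to a double bond. At the saddle point, N5, C8, N9 and C1 make up a ring of four atoms. New in the product is a six-membered ring that runs through C1, N9, C8, N5, the methylene carbon and the ketone carbon. In it, C1 bears the amino group and a double bond to N9, C8 is a carbonyl carbon between N9 and N5, and N5 bears its hydrogen and links C8 to the methylene carbon. On geometries from B3LYP-D3(BJ)/def2-SVP throughout: electronic energies in the gas phase, with barriers from the minimum at the reactant end of the path. The barrier of this step: 22.2 kcal/mol at M06-2X/def2-TZVP; 20.7 kcal/mol at ωB97M-V/def2-TZVP; the move, -1.5 kcal/mol. The class's own record, 116 steps computed alike: a median move of -1.6 kcal/mol, eight of ten from -2.4 kcal/mol to -0.6 kcal/mol: this step lies inside that span. What carries over to a next step computed alike is the barrier at M06-2X/def2-TZVP plus the class's median, with an allowance of 1.0 kcal/mol, as an estimate of the barrier at ωB97M-V/def2-TZVP: in the class itself that held for eight of ten or more of the steps. Taken as it is, this step's barrier at M06-2X/def2-TZVP misses the one at ωB97M-V/def2-TZVP by 1.5 kcal/mol; with the median added the sum reads 20.6 kcal/mol and misses by 0.1 kcal/mol: within the allowance. The 116 steps counted include this step.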